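Step for the notes: `Brc1ccc([C:6]([CH:2]=[C:8]=[O:4])=[O:1])cc1.C[C:10]#[C:9]C>>C[c:10]1[o:1][c:6](-c2ccc(Br)cc2)[cH:2][c:8](=[O:4])[c:9]1C`.

On the left, C6 is a carbonyl carbon: it is double-bonded to O1 and carries a phenyl ring with bromine para to C6. Its other neighbour is C2, which bears one hydrogen and is double-bonded to C8. C8 is the central carbon of the ketene, with double bonds to C2 and to O4. The second molecule is a symmetric alkyne: C9 and C10 are joined by a triple bond and each carries one methyl group. Nothing in the drawing tells C9 from C10, so either alkyne carbon can take either new bond and the product as drawn comes out identical.

Now count atoms. The ketene offers a chain of four, O1, C6, C2 and C8, with O1 and C8 at its ends. The alkyne offers two. Joining the ends of the chain to the two alkyne carbons closes a ring: O1-C10 forms and C8-C9 forms, and these are the two new bonds. Nothing breaks outright. The product as drawn has a six-membered ring of one oxygen and five carbons.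

The bookkeeping of the other bonds comes straight from the drawn product. O1-C6 drops to a single bond, and O1 is now the ring oxygen, bonded to C6 and C10. C2-C8 drops to a single bond. C6-C2 rises to a double bond, and C2 keeps its hydrogen. C10-C9 drops to a double bond, with both methyl groups still in place. O4 stays outside the ring on C8 as a ketone oxygen, drawn double-bonded on both sides of the arrow. The bromophenyl ring stays on C6 and nothing happens at the bromine.

No structure was relaxed in a solvent: each number there rests on single points at the gas-phase geometries and is set against the gas phase; energies are electronic, at B3LYP-D3(BJ)/def2-SVP, the barrier counted from the complex of the two partners; 0.5 kcal/mol or less counts as about the same. The calculation gives a barrier of 20.8 kcal/mol in the gas phase. In acetonitrile the conductor-like model raises the barrier by 0.5 kcal/mol and SMD raises it by 0.5 kcal/mol: both count as about the same as in the gas phase. In toluene the conductor-like model raises the barrier by 0.2 kcal/mol and SMD lowers it by 0.3 kcal/mol: both count as about the same as in the gas phase. Between the two solvents in the conductor-like model the barrier differs by 0.3 kcal/mol, which counts as about the same. By charge is meant the IAO charge. The labelled atoms are, as drawn, O1, O4, C2, C6 and C8 of the ketene and C9 and C10 of the alkyne, and the bonds that change at them are O1-C10 and C8-C9, which form, plus C6-C2, O1-C6, C2-C8, C10-C9 and O4-C8. The labelled atoms bear about as much charge, whatever its sign, at the transition state as at the reactant end of the path. In every 100 steps computed alike whose labelled atoms bear about as much charge, signs aside, at the transition state, acetonitrile in the conductor-like model lowers the barrier in 46, raises it in 18 and leaves it about the same in 36: this step belongs to the 36 with about the same barrier; in SMD acetonitrile leaves this step's barrier about the same.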